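Which bonds does this step make and unmake, and what margin belongs on a further step of its class? On the left side of `CC[N+:9](=[CH2:6])[C-:5](C#N)[C:3](C1CCCC1)=[O:4]>>CC[N:9]1[CH2:6][O:4][C:3](C2CCCC2)=[C:5]1C#N`, C5 carries a cyano group and is bonded to N9 and C3; C3 carries a cyclopentyl ring and a double bond to O4; N9 carries an ethyl group and a double bond to C6, a methylene end. As drawn, from left to right, this step is a ring closure of an acyl azomethine ylide to a 4-oxazoline. The reactant has two formal charges on neighbouring atoms, plus on N9 and minus on C5. Its reacting atoms form a chain that runs C6, N9, C5, C3, O4, and the two ends of that chain, C6 and O4, share no bond. The product carries no formal charge. It contains a five-membered ring holding one nitrogen and one oxygen. The one new bond is C6-O4, which closes this ring. No bond between two atoms is gone. C5-C3 rises to a double bond. N9-C6 drops to a single bond, and C3-O4 drops to a single bond. On the right side, C6 is a methylene group between N9 and O4, and the double bond C5-C3 has the cyano group at C5 and the cyclopentyl ring at C3. The two levels differ in how the energy is computed, not in the structures: the geometries are those of B3LYP-D3(BJ)/def2-SVP; each reaction energy is taken between the reactant and the product, each at its lowest located minimum; all energies are electronic energies in the gas phase. This step's reaction energy reads -7.5 kcal/mol at M06-2X/def2-TZVP and -8.9 kcal/mol at ωB97M-V/def2-TZVP: the reaction energy shifts by -1.4 kcal/mol. Within the class, over 55 counted steps, the same change of level shifts the reaction energy by -1.2 kcal/mol in the median, by -1.5 kcal/mol to -0.7 kcal/mol in eight of ten; this step, one of those counted, lies inside that span. For a further step of this class, take 1.2 kcal/mol off the value at M06-2X/def2-TZVP, and the result estimates that step's reaction energy at ωB97M-V/def2-TZVP, usually to within 0.5 kcal/mol (how far that span reaches from its median); it is the shift's spread that the margin measures: how near either level comes to the true value is another matter. This step by the rule: -7.5 kcal/mol less 1.2 kcal/mol comes to -8.7 kcal/mol, where ωB97M-V/def2-TZVP gives -8.9 kcal/mol, a gap of 0.2 kcal/mol, inside the margin; the rule aside, 1.4 kcal/mol separates the value at M06-2X/def2-TZVP from the value at ωB97M-V/def2-TZVP.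

How often such an estimate holds was counted on some computed cases of the class; for further cases it may hold less often.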